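Bonds to make and break, read off `C/[N+:5]([CH2-:8])=[CH:3]/C.CC(=O)[C:9]#[CH:7]>>CC(=O)[C:9]1=[CH:7][C@H:3](C)[N:5](C)[CH2:8]1`: C3-C7 and C8-C9 form. As drawn, from left to right, this step is a 1,3-dipolar cycloaddition of an azomethine ylide to an alkyne. The azomethine ylide is `C/[N+:5]([CH2-:8])=[CH:3]/C`: N5 carries the formal plus charge and a methyl group, with a double bond to C3 and a single bond to C8. C3 bears a hydrogen and a methyl group, and C8 is a methylene end with the formal minus charge. The alkyne is `CC(=O)[C:9]#[CH:7]`, with a triple bond between C7 and C9: C7 is the terminal carbon and bears a hydrogen, and C9 bears the acetyl group. As drawn, the methylene end C8 goes to the acetyl-bearing C9, and C3 goes to the terminal C7. Nothing breaks as drawn: C3-N5 drops to a single bond and C7-C9 drops to a double bond. The product `CC(=O)[C:9]1=[CH:7][C@H:3](C)[N:5](C)[CH2:8]1` has a new five-membered ring holding that C7-C9 double bond; N5 is a neutral amine nitrogen and C3 is a stereocentre. Geometries from B3LYP-D3(BJ)/def2-SVP; on them electronic energies in the gas phase, barriers from the complex of the two partners. From B3LYP-D3(BJ)/def2-SVP to ωB97M-V/def2-TZVP this step's barrier goes from 1.1 kcal/mol to 2.2 kcal/mol: by +1.1 kcal/mol. The median move among 37 steps of its class computed alike is +0.9 kcal/mol; eight of ten are found in the span from -0.1 kcal/mol to +1.5 kcal/mol: this step lies inside that span. The allowance is larger than the size of the class's median move, +0.9 kcal/mol, and carries more weight; for a next step of this class computed alike, add the class's median to its barrier at B3LYP-D3(BJ)/def2-SVP and allow 1.0 kcal/mol either way for the barrier at ωB97M-V/def2-TZVP: in the class itself that held for eight of ten or more of the steps. The bare distance between this step's two barriers is 1.1 kcal/mol; the sum with the median, 2.0 kcal/mol, is 0.2 kcal/mol off, within the allowance. This step is itself among the 37 steps counted.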